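The forecaster could see the drawn structures, the bonds that change, the level and the medium; it could see no number from the calculation. The reaction as drawn is `C[c:1]1[n:7][n:10][cH:4][n:6][n:8]1.FC(F)(F)C(F)(F)[CH:3]=[CH2:9]>>C[C@@:1]12[N:7]=[N:10][C@@H:4]([N:6]=[N:8]1)[CH2:9][C@H:3]2C(F)(F)C(F)(F)F`. As drawn, from left to right, this step is a Diels-Alder reaction of an azine with an alkene. Partner A is `C[c:1]1[n:7][n:10][cH:4][n:6][n:8]1`, which bears C1, C4, N6, N7, N8 and N10, and partner B is `[CH2:9]=[CH:3]C(F)(F)C(F)(F)F`, which bears C3 and C9. In partner A, a six-membered ring of four nitrogen atoms and two carbon atoms, C1 bears a methyl group and C4 bears a hydrogen. C1 and C4 stand opposite each other in the ring, with N7 and N10 on one side and N8 and N6 on the other. In partner B, C3 bears the perfluoroethyl group and C9 is the methylene end. Two bonds form, C1-C3 and C4-C9, and the product is a bicycle in which two nitrogen-nitrogen bridges and a two-carbon bridge join C1 to C4. C3-C9 drops to a single bond, and N7-N10 and N8-N6 rise to double bonds.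

From these structures the forecaster reasoned that the ring of partner A would draw on the pi bond of the alkene. The forecaster reasoned that the perfluoroethyl group should withdraw electron density and leave that pi bond poorly suited to donate. It thought the methyl group on C1 too weak a donor to help. Organising the two partners into a cyclic arrangement should add an entropic cost. The forecaster concluded that these points should make the barrier a costly one. The forecaster expected C4-C9 to be the shorter of the two new bonds at the transition state, with open carbon atoms at both ends. It reasoned that the methylene end should keep the most pi density, a premise that is probably mistaken, as the perfluoroethyl group tends to draw that density towards C3. On the forecaster's premise, C1-C3 should stay longer, with the pull of the perfluoroethyl group on C3 and the methyl group on C1 in the way. It reasoned that two strong carbon-carbon bonds should repay the loss of the ring, and that the transition state should therefore be central.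

Unless something else is named, an energy here is a free energy (low modes after Grimme, 1 M) at PBE0-D3(BJ)/def2-TZVP on geometries from B3LYP-D3(BJ)/def2-SVP in the gas phase, and a barrier is counted from the complex of the two partners. In the calculation, the transition state has a single imaginary frequency of 479i cm-1, and the path runs in one stage. Keeping the structures of the saddle point and of the minima on both sides as B3LYP-D3(BJ)/def2-SVP gave them, the barrier in free energy (low modes after Grimme, 1 M) above the complex of the two partners in the gas phase is 22.6 kcal/mol at B3LYP-D3(BJ)/def2-SVP, 21.6 kcal/mol at B3LYP-D3(BJ)/6-31G(d), 21.3 kcal/mol at M06-2X/6-31G(d), 28.2 kcal/mol at ωB97X-D/def2-TZVP and 21.1 kcal/mol at PBE0-D3(BJ)/def2-TZVP. The blind forecast of 29.0 kcal/mol for the barrier in free energy (low modes after Grimme, 1 M) above the complex of the two partners at PBE0-D3(BJ)/def2-TZVP//B3LYP-D3(BJ)/def2-SVP in the gas phase came out 7.9 kcal/mol too high. Beyond the transition state lies the product, with a reaction energy of -13.3 kcal/mol in free energy (low modes after Grimme, 1 M) between the minima at the two ends of the path at PBE0-D3(BJ)/def2-TZVP//B3LYP-D3(BJ)/def2-SVP in the gas phase.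

The cost of reaching the transition state can be split between the partners. The electronic distortion energy of partner A at B3LYP-D3(BJ)/def2-SVP in the gas phase, 19.8 kcal/mol, is larger than that of partner B, 11.3 kcal/mol. Against these costs stands an electronic interaction energy of -19.2 kcal/mol between the two distorted partners at the transition state at B3LYP-D3(BJ)/def2-SVP in the gas phase.

The geometry comes next. The optimised structure has C4-C9 measuring 2.06 Å at the transition state. The forecast of 2.15 Å for C4-C9 came out 0.09 Å too long, which counts as a hit. The second new bond appears as C1-C3 measuring 2.25 Å. The forecast of 2.45 Å for C1-C3 came out 0.20 Å too long. The new bonds close with C4-C9 measuring 1.55 Å at the product end of the path and C1-C3 measuring 1.57 Å. In the motion across the barrier, C4-C9 makes up 63% of the stretching of the two forming bonds in the imaginary mode, and C1-C3 makes up 37% of the stretching of the two forming bonds in the imaginary mode.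

The charges are IAO charges and the bond orders are of Wiberg's kind, in the IAO basis, at B3LYP-D3(BJ)/def2-SVP. The new bonds stand as C4-C9 with a bond order of 0.41 at the transition state and C1-C3 with a bond order of 0.33. The two nitrogen-nitrogen bonds of the ring appear as N7-N10 with a bond order of 1.62 and N8-N6 with a bond order of 1.60. On the side of N7 and N10 stand C1-N7 with a bond order of 1.21 and N10-C4 with a bond order of 1.21. On the side of N8 and N6 stand C1-N8 with a bond order of 1.23 and N6-C4 with a bond order of 1.24. The alkene bond shows as C3-C9 with a bond order of 1.48.

How far has the step come at this point? C4-C9 has made 43% of its change in bond order, and C1-C3 has made 36% of its change in bond order. The two forming bonds have made 39% of their change in bond order on average. The blind forecast that the transition state would be central does not hold: this is an early transition state.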